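`C[N+:3](C)([O-:6])[CH2:1][C:2]#[C:7]c1cccnc1>>C[N:3](C)[O:6][C:7](c1cccnc1)=[C:2]=[CH2:1]`

`C[N+:3](C)([O-:6])[CH2:1][C:2]#[C:7]C1CCCC1>>C[N:3](C)[O:6][C:7](C1CCCC1)=[C:2]=[CH2:1]`

Each of the two reactions drawn here, read from left to right, is a [2,3] shift of propargylamine N-oxides to O-allenyl hydroxylamines.

The single change between the two structures is the group on C7: a 3-pyridyl ring in the 3-pyridyl member, a cyclopentyl ring in the cyclopentyl member. Each reactant is a tertiary amine oxide. N3 bears a formal positive charge and is bonded to two methyl groups, to the methylene carbon C1, and to O6, which bears a formal negative charge. C1 is bonded to C2, and C2 is joined to C7 by a triple bond. In both members the same bonds change. C7-O6 forms and C1-N3 breaks, while O6 stays bonded to N3. C2-C1 rises to a double bond, and C7-C2 goes from a triple bond to a double bond. The changed group stands directly on C7, an atom that gains a bond, and it stays there in the product. Each product is an allene, with C1 as its methylene end, C2 in the middle, and C7 carrying both the changed group and O6. O6 in turn carries a dimethylamino group: N3 keeps its two methyl groups and has no formal charge.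

No lower barrier is named where the two lie within 1.0 kcal/mol; electronic energy and the level B3LYP-D3(BJ)/def2-SVP apply to every barrier here; each structure is the one optimised in the gas phase, with the solvent model added by a single-point calculation; either member's barrier starts from the reactant at its lowest located minimum. The 3-pyridyl member's barrier stands at 12.0 kcal/mol and the cyclopentyl member's at 13.1 kcal/mol in the gas phase, a gap of 1.1 kcal/mol with the 3-pyridyl member as the lower. The 3-pyridyl member comes to a barrier of 16.4 kcal/mol in a conductor-like polarizable continuum model of acetonitrile, the cyclopentyl member to one of 17.7 kcal/mol; between the two lies a gap of 1.3 kcal/mol, the 3-pyridyl member being the lower. The change from the gas phase to the conductor-like model of acetonitrile moves the 3-pyridyl member's barrier by +4.4 kcal/mol and the cyclopentyl member's by +4.6 kcal/mol; the cyclopentyl member's barrier less the 3-pyridyl member's makes a gap of +1.1 kcal/mol before the change and of +1.3 kcal/mol after, a move of 0.2 kcal/mol. Among 46 counted pairs that 36 reactions of the class form, a single barrier moves by a median of 2.7 kcal/mol, the gap of a pair by a median of 0.4 kcal/mol, signs left aside; eight of ten gaps stay within 0.7 kcal/mol; taken over the 18 pairs whose gap is called in the gas phase: the same order in the conductor-like model of acetonitrile in 14, the other order in none, too close to call in 4; this pair is one of those counted. Where a further pair of the class comes in, the gap in the conductor-like model of acetonitrile is usually found within 0.7 kcal/mol of the gap in the gas phase; a barrier by itself moves by 2.7 kcal/mol in the median, at least twice as far as a gap (0.4 kcal/mol); none of these numbers says how accurate the continuum model is. The gap of this pair moves by 0.2 kcal/mol, which lies within the 0.7 kcal/mol that covers eight cases of ten; the 3-pyridyl member has the lower barrier in the gas phase and in the conductor-like model of acetonitrile alike: the order holds.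

How often such an estimate holds was counted on some computed cases of the class; for further cases it may hold less often.

On the same geometries the more reliable ωB97M-V/def2-TZVP gives gas-phase barriers of 21.8 kcal/mol for the 3-pyridyl member and 22.5 kcal/mol for the cyclopentyl member.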